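Look at the board, because here is today's step: `C[Si](C)(C)C[N+:9]([BH-:4](C)C)=[CH2:1]>>C[Si](C)(C)C[N:9]([B:4](C)C)[CH3:1]`. You need H4-C1 to form and B4-H4 to break, with H4 passing from B4 over to C1. What else can you read off the drawing? C1-N9 drops to a single bond, and C1 ends up as a methyl group on N9. On the left, N9 carries a formal plus charge and B4 a formal minus charge. On the right, both charges are gone. The group with the silicon on N9 and the two methyl groups on B4 stay where they are.

The step drawn here, read from left to right, is a hydride shift from boron to carbon in the Lewis adduct of a borane and an imine. The step starts from the Lewis adduct of the borane and the imine, and the B-N bond stays; this calculation treats that adduct alone, in the gas phase.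

Where do the structures come from? The saddle point and the minima on both sides were optimised at B3LYP-D3(BJ)/def2-SVP, and every other level you meet today is a single point on those structures. That leaves you with three questions. How high is the barrier at each level? What is the energy of the whole step at each level? And how far does each barrier stand from the one at the level of the geometry?

Before any number, you need the convention: energies are given in electronic energy at B3LYP-D3(BJ)/def2-SVP in the gas phase, unless something else is named, and a barrier is counted from the reactant at its lowest located minimum. Now take the barrier, level by level. Keeping the structures of the saddle point and of the minima on both sides as B3LYP-D3(BJ)/def2-SVP gave them, the barrier in electronic energy above the reactant at its lowest located minimum in the gas phase is 29.5 kcal/mol at B3LYP-D3(BJ)/def2-SVP, 28.0 kcal/mol at B3LYP/def2-SVP, 29.9 kcal/mol at B3LYP-D3(BJ)/def2-TZVP, 27.5 kcal/mol at PBE0-D3(BJ)/def2-TZVP, 28.6 kcal/mol at ωB97M-V/def2-TZVP and 29.2 kcal/mol at ωB97X-D/def2-TZVP.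

Next comes the energy of the whole step, in the same order of levels. You begin with a reaction energy of -31.8 kcal/mol in electronic energy between the separate, relaxed molecules of the two sides at B3LYP-D3(BJ)/def2-SVP in the gas phase. Beside it you can write a reaction energy of -32.4 kcal/mol in electronic energy between the separate, relaxed molecules of the two sides at B3LYP/def2-SVP//B3LYP-D3(BJ)/def2-SVP in the gas phase. The list goes on with a reaction energy of -30.4 kcal/mol in electronic energy between the separate, relaxed molecules of the two sides at B3LYP-D3(BJ)/def2-TZVP//B3LYP-D3(BJ)/def2-SVP in the gas phase. Then you have a reaction energy of -31.7 kcal/mol in electronic energy between the separate, relaxed molecules of the two sides at PBE0-D3(BJ)/def2-TZVP//B3LYP-D3(BJ)/def2-SVP in the gas phase. The last two entries on the board are a reaction energy of -31.5 kcal/mol in electronic energy between the separate, relaxed molecules of the two sides at ωB97M-V/def2-TZVP//B3LYP-D3(BJ)/def2-SVP in the gas phase and a reaction energy of -32.5 kcal/mol in electronic energy between the separate, relaxed molecules of the two sides at ωB97X-D/def2-TZVP//B3LYP-D3(BJ)/def2-SVP in the gas phase.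

Now set each barrier against the level of the geometry, and keep the same order. Going from B3LYP-D3(BJ)/def2-SVP to B3LYP/def2-SVP//B3LYP-D3(BJ)/def2-SVP, in electronic energy in the gas phase, lowers the barrier, counted from the reactant at its lowest located minimum, by 1.5 kcal/mol. With the larger basis set on the board, going from B3LYP-D3(BJ)/def2-SVP to B3LYP-D3(BJ)/def2-TZVP//B3LYP-D3(BJ)/def2-SVP, in electronic energy in the gas phase, moves the barrier, counted from the reactant at its lowest located minimum, by 0.4 kcal/mol, which counts as about the same. Turn to the next name on your list, and going from B3LYP-D3(BJ)/def2-SVP to PBE0-D3(BJ)/def2-TZVP//B3LYP-D3(BJ)/def2-SVP, in electronic energy in the gas phase, lowers the barrier, counted from the reactant at its lowest located minimum, by 2.0 kcal/mol. For the final two names, going from B3LYP-D3(BJ)/def2-SVP to ωB97M-V/def2-TZVP//B3LYP-D3(BJ)/def2-SVP, in electronic energy in the gas phase, moves the barrier, counted from the reactant at its lowest located minimum, by 0.9 kcal/mol, which counts as about the same, and going from B3LYP-D3(BJ)/def2-SVP to ωB97X-D/def2-TZVP//B3LYP-D3(BJ)/def2-SVP, in electronic energy in the gas phase, moves the barrier, counted from the reactant at its lowest located minimum, by 0.3 kcal/mol, which counts as about the same.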